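`N(C(=O)[C@@H:1]1[C@H:5]([C:6]([N:2]2[CH2:4]COC[CH2:3]2)=[O:7])CCCC1)c1cc(cc(Cl)c1)Cl`

A cyclohexane ring carries a benzene ring and a morpholine ring, each attached through an amide carbonyl on the adjacent ring carbons C1 and C5: `N(C(=O)[C@@H:1]1[C@H:5]([C:6]([N:2]2[CH2:4]COC[CH2:3]2)=[O:7])CCCC1)c1cc(cc(Cl)c1)Cl`. At C1 the carbonyl leads through an amide nitrogen bearing hydrogen to the benzene ring, which holds chlorine at both meta positions. At C5 the carbonyl carbon C6, which carries O7, is bonded to N2, the nitrogen of the morpholine ring.

What happens here is a turn around the bond from carbon to nitrogen in a tertiary amide. The moving bond is C6-N2, with C5 and O7 on its carbonyl end and the methylene carbons C3 and C4 on its nitrogen end. The ring oxygen of the morpholine sits opposite N2, away from the bond, and the whole morpholine ring travels around C6-N2 as a unit. The benzene end lies beyond C1, on the far side of the cyclohexane ring.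

Both energies and geometries were obtained with a neural network potential, OrbMol v2. The drawing leaves several questions open. Which of C3 and C4 lies on the side of O7, and does that change? Where do these carbons sit at the top of the path? How far does C6-N2 stretch there? Does N2 stay flat? Do the carbonyl and its bond to the cyclohexane ring respond? Does the cyclohexane side stay still? How high is the climb?

Begin with the atoms on the nitrogen end. C3 and C4 trade places: C3 is on the side of O7 in the form it leaves, C4 in the form it reaches. The dihedral angle O7-C6-N2-C4 runs from about 170° through 61° at the saddle point to about 5°. The torsion angle O7-C6-N2-C3 reads -60° at the saddle point, against about 0° in the form it leaves and about -155° in the form it reaches. At the transition state C3 and C4 straddle the carbonyl plane and lean toward O7.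

The moving bond and its nitrogen answer next. C6-N2 runs from 1.36 Å in the form it leaves to 1.44 Å at the saddle and to 1.36 Å in the form it reaches. In the form it leaves the total of the bond angles around N2 is 359°, at the transition state about 330°, in the form it reaches 356°.

Then comes the carbonyl end. C6-O7 stands at 1.21 Å in the transition state, against 1.23 Å in the form it leaves and 1.23 Å in the form it reaches. In the form it leaves C6-C5 is 1.52 Å, at the saddle point 1.50 Å, in the form it reaches 1.53 Å. C5-C6 turns as well on the way: the torsion angle C1-C5-C6-O7 runs from about -20° through -3° at the transition state to about 70°.

The potential was trained to match ωB97M-V in def2-TZVPD. The energies answer the last question.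

Gas-phase electronic energy is meant, measured from the starting minimum. The rotation takes a climb of 15.2 kcal/mol to the saddle point. The path was traced from a single initial conformer. The step ends 2.5 kcal/mol above its start. From that end point the path back over the saddle faces a return barrier of 12.7 kcal/mol. Only one of the two paths over the top was calculated.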